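Start with what the two partners carry at the atoms that will react. In `CC[C:9](C)=[N+:6]=[N-:2]` the diazo carbon C9 bears an ethyl group and a methyl group and no hydrogen. It is joined to N6, the central nitrogen, which is joined in turn to the terminal nitrogen N2. The formal charges sit on the two nitrogens, positive on N6 and negative on N2. In `COC[C:8]#[CH:1]` the triple bond runs between C1 and C8. C1 carries a hydrogen and nothing else, while C8 carries the methoxymethyl group. The two ends of the three-atom unit are C9 and N2, and the two ends of the triple bond are C1 and C8.

Two pairings are open, and both close a five-membered ring. In the substituted carbon at carbon path, `CC[C:9](C)=[N+:6]=[N-:2].COC[C:8]#[CH:1]>>CC[C@@:9]1(C)[N:6]=[N:2][CH:1]=[C:8]1COC`, the new bonds are C9-C8 and N2-C1, and the product is `CC[C@@]1(C)N=NC=C1COC`. In the substituted carbon at nitrogen path, `CC[C:9](C)=[N+:6]=[N-:2].COC[C:8]#[CH:1]>>CC[C@@:9]1(C)[N:6]=[N:2][C:8](COC)=[CH:1]1`, the new bonds are C9-C1 and N2-C8, and the product is `CC[C@:9]1(C)[CH:1]=[C:8](COC)[N:2]=[N:6]1`. The same atoms take part on both paths, and the difference lies in which alkyne carbon meets C9 and which meets N2. In one product C9 is bonded directly to the carbon bearing the methoxymethyl group; in the other that carbon is bonded to N2, and C9 is bonded to C1, which keeps its hydrogen.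

The forecaster reasoned that the ethyl and methyl groups would push electron density onto C9. It reasoned that C9 would then be the nucleophilic end of the unit and would seek the alkyne carbon with the larger empty-orbital lobe, which it judged to be the bare C1. The forecaster argued that the methoxymethyl group would act mainly as an alkyl-sized substituent. It thought that a bond from C9 to C8 would press the ethyl and methyl arms against that chain. It thought that the small N2 could take C8 without penalty. The forecaster expected that the path joining C9 to C1 and N2 to C8 would have the lower barrier. It expected that the preference would be clear, and that the gap would be set mostly by the contact of the arms with the chain.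

Barriers are counted from the separated molecules; unless something else is named they are given in electronic energy, in the gas phase, at ωB97M-V/def2-TZVP//B3LYP-D3(BJ)/def2-SVP. The blind forecast that the substituted carbon at nitrogen path would have the lower barrier holds: the barrier in electronic energy above the separated molecules at ωB97M-V/def2-TZVP//B3LYP-D3(BJ)/def2-SVP in the gas phase on the substituted carbon at carbon path, 11.1 kcal/mol, is higher than that on the substituted carbon at nitrogen path, 9.3 kcal/mol. On the size of the separation, the blind forecast of 2.5 kcal/mol for the gap by which the substituted carbon at nitrogen path would lie below the other, both barriers taken in electronic energy above the separated molecules at ωB97M-V/def2-TZVP//B3LYP-D3(BJ)/def2-SVP in the gas phase, came out 0.7 kcal/mol too large, which counts as a hit.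

These barriers belong to two saddle points, each reached from the same pair of molecules. At each of them the reacting atoms form a ring of five atoms. Bond orders are Wiberg bond orders in the IAO basis, at B3LYP-D3(BJ)/def2-SVP. How far has each new bond come at these saddle points? For the pairing of C9 with C8 and N2 with C1, the optimised structure has C9-C8 at 2.33 Å and N2-C1 at 2.27 Å at the transition state of the substituted carbon at carbon path. In terms of bond order, C9-C8 has covered 26% of the way to its product bond order, and N2-C1 has covered 24% of the way to its product bond order. C9-C8 and N2-C1 are about equally far along at the transition state of the substituted carbon at carbon path. For the other pairing, the saddle point has C9-C1 at 2.23 Å and N2-C8 at 2.40 Å at the transition state of the substituted carbon at nitrogen path. On the same measure, C9-C1 has covered 29% of the way to its product bond order, and N2-C8 has covered 19% of the way to its product bond order. Across the pair, the transition state is early in both paths.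

With both saddle points described, the substituted carbon at nitrogen path is favoured over the substituted carbon at carbon path, of the paths computed. In numbers, the barrier in electronic energy above the separated molecules at ωB97M-V/def2-TZVP//B3LYP-D3(BJ)/def2-SVP in the gas phase of the substituted carbon at nitrogen path lies 1.8 kcal/mol below that of the substituted carbon at carbon path.

The two ring products come next. For these, the reaction energy in electronic energy between the separate, relaxed molecules of the two sides at ωB97M-V/def2-TZVP//B3LYP-D3(BJ)/def2-SVP in the gas phase on the substituted carbon at carbon path, -61.5 kcal/mol, and that on the substituted carbon at nitrogen path, -62.0 kcal/mol, are about the same.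

As a second reading of the same two saddle points, the barrier in electronic energy above the separated molecules at B3LYP-D3(BJ)/def2-SVP in the gas phase on the substituted carbon at carbon path, 8.0 kcal/mol, is higher than that on the substituted carbon at nitrogen path, 6.3 kcal/mol.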